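Start with the bonds to be made and broken, and look for them by their labels in this reaction: `O=[C:2]1CN2C[CH2:6][C@H:1]21>>O=[CH:2]CN1C[CH:6]=[CH:1]1`. The bonds that change in this step: a carbon-hydrogen bond forms, a carbon-carbon bond breaks, a carbon-hydrogen bond breaks and a carbon-carbon single bond becomes a double bond; the members of its class, steps that start from one molecule, drawn from two public data sets and recomputed here, share this pattern. The class takes in which changing bonds share an atom and leaves out all else in a structure; in size the members go up to 10 non-hydrogen atoms.

What is the reactant? It is a bicycle of two four-membered rings that share the bond between the nitrogen and C1. One ring runs through the nitrogen, a methylene carbon, the ketone carbon C2 and C1; the other runs through the nitrogen, a second methylene carbon, C6 and C1. What sits on the reacting atoms? C2 bears the ketone oxygen and no hydrogen, C1 bears one hydrogen and is drawn as a stereocentre, and C6 bears two hydrogens, one of them H6. Where does H6 go? C6-H6 breaks and C2-H6 forms. C2-C1 breaks in the same step, which opens the ring that holds the ketone, and C6-C1 rises to a double bond. At the saddle point the reacting atoms C1, C2, C6 and H6 form a ring of four atoms. The product `O=[CH:2]CN1[CH:1]=[CH:6]C1` is new in two places: C2 is now an aldehyde carbon on a methylene arm at the nitrogen, and C6 and C1 each bear one hydrogen in a four-membered ring that holds a carbon-carbon double bond.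

Geometries from B3LYP-D3(BJ)/def2-SVP; on them electronic energies in the gas phase, barriers from the minimum at the reactant end of the path. +1.2 kcal/mol: by so much this step's barrier moves from M06-2X/def2-TZVP, 79.6 kcal/mol, to ωB97M-V/def2-TZVP, 80.8 kcal/mol. Over 309 steps of the class, computed alike, that change has a median of +0.2 kcal/mol; its middle eight tenths run from -1.6 kcal/mol to +1.3 kcal/mol: this step lies inside that span. The class's median move is small, +0.2 kcal/mol, so it is the allowance that counts; for a next step computed alike expect the barrier at ωB97M-V/def2-TZVP within 1.8 kcal/mol of its barrier at M06-2X/def2-TZVP plus the class's median: eight of ten or more of the counted steps lay inside. Taken as it is, this step's barrier at M06-2X/def2-TZVP misses the one at ωB97M-V/def2-TZVP by 1.2 kcal/mol; the class's median added gives a sum of 79.8 kcal/mol, 1.0 kcal/mol away: within the allowance. This step belongs to the 309 steps counted.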